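The bonds that have to be made and broken are named by the atom labels of the reaction as drawn, `C[c:9]1[n:8][n:7][n:2](-c2ccccc2C=O)[n:1]1>>C[C:9]#[N+:1][N-:2]c1ccccc1C=O.[N:8]#[N:7]`. The step drawn here, read from left to right, is a loss of dinitrogen from a 2-substituted tetrazole to a nitrile imine. The bonds that break are C9-N8 and N2-N7, and no atom takes a new bonding partner. The reactant `C[c:9]1[n:8][n:7][n:2](-c2ccccc2C=O)[n:1]1` is a five-membered ring of one carbon and four nitrogen atoms, in the sequence C9, N8, N7, N2, N1. C9 bears a methyl group. N2 bears a phenyl ring, and that ring carries a formyl group on the carbon ortho to the one bonded to N2. With C9-N8 and N2-N7 gone, N7 and N8 leave as `[N:8]#[N:7]`, in which N7-N8 is drawn as a triple bond. The other product, `C[C:9]#[N+:1][N-:2]c1ccccc1C=O`, is an open chain: the methyl group on C9, then a C9-N1 triple bond, then N1, which carries a formal positive charge, bonded to N2, which carries a formal negative charge and the aryl ring. The zero of every barrier is the reactant at its lowest located minimum; the structures are the gas-phase ones throughout, and a solvent model is laid on them in single-point calculations; one level serves throughout, B3LYP-D3(BJ)/def2-SVP, and the energies are electronic. For this step the calculation gives a barrier of 37.5 kcal/mol in the gas phase and of 38.6 kcal/mol in a conductor-like polarizable continuum model of toluene, a shift of +1.1 kcal/mol with the change of medium. Among the steps counted for the class, 274 in all, eight of ten shifts lie from +0.6 kcal/mol to +2.0 kcal/mol, around a median of +1.7 kcal/mol; this step, itself counted, lies within that span. For a further step that belongs to this class, to get the barrier in the conductor-like model of toluene, add 1.7 kcal/mol to the one in the gas phase, the margin being 1.1 kcal/mol (so far does the span reach from its median); the margin is as wide as the shift scatters in the class and says nothing of a model's accuracy; with 1.1 kcal/mol of margin on 1.7 kcal/mol, eight cases of ten share the sign of the shift, while its size runs from +0.6 kcal/mol to +2.0 kcal/mol. With this step's own numbers the rule reads 37.5 kcal/mol plus 1.7 kcal/mol, or 39.2 kcal/mol, while the conductor-like model of toluene gives 38.6 kcal/mol, so that 0.6 kcal/mol lies between the two, inside the margin; with nothing added the gap would be 1.1 kcal/mol.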